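Which bonds change when this diazo compound meets this alkyne?

Let us take it slowly and start at the reactant end, where both molecules are whole and every bond stands as drawn. The reaction is `CC[CH:6]=[N+:5]=[N-:2].C1COC([C:3]#[CH:1])O1>>CC[C@H:6]1[N:5]=[N:2][CH:1]=[C:3]1C1OCCO1`. The step drawn here, read from left to right, is a 1,3-dipolar cycloaddition of a diazo compound to an alkyne.

Look at the left side atom by atom. In `CC[CH:6]=[N+:5]=[N-:2]` the chain runs from C6 through N5 to N2. C6 carries an ethyl group and one hydrogen, N5 bears the formal positive charge, and N2, at the end of the chain, bears the formal negative charge. In `C1COC([C:3]#[CH:1])O1` the triple bond joins C3 and C1. C1 carries a hydrogen, and C3 carries a ring of five atoms that holds two oxygens.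

Now compare with the right side, and your question has its answer from the drawing alone. Two bonds form: C6-C3 and N2-C1. With them a new ring of five atoms closes, made of C6, N5, N2, C1 and C3. C6-N5 drops to a single bond, and C3-C1 drops to a double bond. N5-N2 is drawn double on both sides of the arrow. In the new ring, C6 keeps its ethyl group and C3 keeps the oxygen ring.

What the drawing leaves open is how the energy runs along the way, and for that we turn to the calculation. Two conventions come in here. Unless something else is named, an energy here is an electronic energy at B3LYP-D3(BJ)/def2-SVP in the gas phase and a barrier is counted from the complex of the two partners. The bond orders are of Wiberg's kind, in the IAO basis. The path runs in one stage.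

Where does the transition state lie? The transition state is reached at 32% of the stretch of the path in which the bonds change. Now look at the atoms C6 and C3, and N2 and C1. 32% of the way along the stretch of the path in which the bonds change, the electronic energy at B3LYP-D3(BJ)/def2-SVP in the gas phase lies 13.5 kcal/mol above the complex of the two partners; C6-C3 measures 2.27 Å (bond order 0.29), N2-C1 measures 2.33 Å (0.25).

How far have the two forming bonds come at the transition state? The two forming bonds have made 25% of their change in bond order at the transition state, on average: by that measure (under 40% early, over 60% late) it is early; where it lies on the way, in per cent of the stretch, is another measure.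

How high is the barrier? The calculation gives a barrier of 13.5 kcal/mol at B3LYP-D3(BJ)/def2-SVP in the gas phase, in electronic energy, above the complex of the two partners. Beside it stands a barrier of 15.6 kcal/mol at ωB97M-V/def2-TZVP//B3LYP-D3(BJ)/def2-SVP in the gas phase, in electronic energy, above the complex of the two partners.

Then look again at C6-C3 and N2-C1. 98% of the way along the stretch of the path in which the bonds change, the electronic energy at B3LYP-D3(BJ)/def2-SVP in the gas phase lies 42.4 kcal/mol below the complex of the two partners; C6-C3 measures 1.56 Å (bond order 0.97), N2-C1 measures 1.55 Å (1.01). From the point at 98% of that stretch the energy has 12.3 kcal/mol yet to fall to the minimum at the product end of the path. The step has a reaction energy of -54.7 kcal/mol at B3LYP-D3(BJ)/def2-SVP in the gas phase, in electronic energy, between the minima at the two ends of the path.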